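`O=Cc1ccc([C:4]#[N+:9][S-:8])cc1.Cl[C:1]#[CH:3]>>O=Cc1ccc(-[c:4]2[n:9][s:8][cH:3][c:1]2Cl)cc1`

`O=Cc1ccc([C:4]#[N+:9][S-:8])cc1.Br[C:1]#[CH:3]>>O=Cc1ccc(-[c:4]2[n:9][s:8][cH:3][c:1]2Br)cc1`

The two reactions shown share their class: either one, taken from left to right as drawn, is a 1,3-dipolar cycloaddition of a nitrile sulfide to an alkyne.

One atom separates the two: the chloro member has chlorine where the bromo member has bromine. Now each side in turn, for both members at once. The left-hand side holds two molecules. One is the nitrile sulfide: a benzene ring with a formyl group at the para position carries the chain C4, N9, S8, with a formal plus charge on N9 and a formal minus charge on S8. The other is the alkyne, with the halogen on C1 and hydrogen on C3. The right-hand side is a single molecule with a new five-membered ring. Going round it, the ring atoms are C4, N9, S8, C3 and C1. New on this side: C4-C1 forms and S8-C3 forms. Gone from it: the triple bonds C4-N9 and C1-C3, both drawn now as ring bonds, and the formal charges on N9 and S8. The changed halogen stands directly on an atom whose bonds change, on both sides. On the left it is on the alkyne carbon C1. On the right it is on the ring carbon C1, bonded to C4 and C3.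

Neither the kind of energy nor the medium changes: each number is an electronic reaction energy in the gas phase; lower means more negative or less positive, and a lower member is named only where the two differ by more than 1.0 kcal/mol; the structures of reactants and products were optimised once, at B3LYP-D3(BJ)/def2-SVP, and both levels use them; right-hand side less left-hand side, taken between the separate, relaxed molecules of the two sides: that is either member's reaction energy.

The chloro member has a reaction energy of -76.2 kcal/mol at B3LYP/def2-SVP, the bromo member one of -75.1 kcal/mol: the chloro member is lower in reaction energy by 1.1 kcal/mol.

At B3LYP-D3(BJ)/def2-SVP, -84.2 kcal/mol is computed as the reaction energy of the chloro member, -83.6 kcal/mol as that of the bromo member; with a difference of 0.6 kcal/mol no lower member is named.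

Subtracting the chloro member's reaction energy from the bromo member's gives the energy of a formal exchange: the bromo member's reaction forwards, the chloro member's backwards.

From B3LYP/def2-SVP to B3LYP-D3(BJ)/def2-SVP, -8.0 kcal/mol is the shift of the chloro member's reaction energy and -8.5 kcal/mol that of the bromo member's; that takes the difference from +1.1 kcal/mol to +0.6 kcal/mol: a change of 0.5 kcal/mol.

The count for this class covers 363 pairs built from 281 reactions: this change of level shifts a reaction energy by 8.2 kcal/mol and the difference within a pair by 0.3 kcal/mol, median sizes; in eight pairs out of ten the difference changes by at most 0.9 kcal/mol; for the 216 pairs that can be ranked at B3LYP/def2-SVP, the ranking at B3LYP-D3(BJ)/def2-SVP is the same in 176, reversed in none and too close to call in 40; this pair is part of that count.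

If a further pair from the class is to be judged, carry the difference at B3LYP/def2-SVP over unchanged; eight times out of ten the difference at B3LYP-D3(BJ)/def2-SVP lies within 0.9 kcal/mol of that; in 176 of the 216 ranked pairs the lower member stays the same; for a single reaction energy the median shift is 8.2 kcal/mol, two times the difference's 0.3 kcal/mol or more; agreement between the two settings is counted; the accuracy of either level is a separate matter.

This pair: a change of 0.5 kcal/mol in the difference, within the 0.9 kcal/mol that covers eight pairs in ten; the ranking that can be given at B3LYP/def2-SVP, with the chloro member lower, is too close to call at B3LYP-D3(BJ)/def2-SVP.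

How often such an estimate holds was counted on some computed cases of the class; for further cases it may hold less often.

With the geometries unchanged, a better level, ωB97M-V/def2-TZVP, gives reaction energies of -91.8 kcal/mol for the chloro member and -91.4 kcal/mol for the bromo member.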